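How close does a forecast made from the drawing alone come to the calculation for this step?

Let us start with the forecaster's view. The forecaster could see the structures and the bonds that change, but it could see no number of the calculation. Put yourself in the same place, with the step as drawn: `c1cncc(C/[C:3](=[O+:1]/[O-:7])[CH2:5]c2cccnc2)c1>>c1cncc(C/[C:3]([O:1][OH:7])=[CH:5]/c2cccnc2)c1`. As drawn, from left to right, this step is a 1,4-shift of a hydrogen from the syn alkyl group of a carbonyl oxide to its end oxygen.

Read the left side with care. C3 carries a double bond to O1, O1 carries the formal positive charge, and O7 carries the formal negative charge. C5 is bonded to C3, to H5 and to a pyridine ring, and C3 also bears a pyridylmethyl group. On the right side the former H5 is bonded to O7, and the two oxygens share a single bond. H5-O7 forms and H5-C5 breaks. In the same step, C5-C3 rises to a double bond and C3-O1 drops to a single bond.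

What could a reader make of this? The forecaster reasoned that the pyridine ring on C5 would help the departing hydrogen leave. It argued that the new double bond would come into conjugation with that ring. It thought the ring would also stabilize any partial radical or carbanion character at C5. The forecaster judged that the group on C3 would donate electrons into the carbonyl oxide. These features should make the step easier than in a simple methyl-substituted carbonyl oxide, and the forecaster concluded that the barrier would reflect this. Turning to the geometry, the forecaster reasoned that the ring of reacting atoms would keep H5 near the centre between C5 and O7. It expected a definite stretch in H5-C5 and a definite length for H5-O7, and it expected a central transition state.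

Now go to the calculation, one item at a time. Energies are given in electronic energy at ωB97M-V/def2-TZVP//B3LYP-D3(BJ)/def2-SVP in the gas phase, unless something else is named, and a barrier is counted from the minimum at the reactant end of the path.

Take the height of the climb. The calculation finds a barrier of 19.0 kcal/mol in electronic energy above the minimum at the reactant end of the path at ωB97M-V/def2-TZVP//B3LYP-D3(BJ)/def2-SVP in the gas phase. The blind forecast of 14.0 kcal/mol for the barrier in electronic energy above the minimum at the reactant end of the path at ωB97M-V/def2-TZVP//B3LYP-D3(BJ)/def2-SVP in the gas phase was 5.0 kcal/mol too low.

The step as a whole comes with a reaction energy in electronic energy between the minima at the two ends of the path at ωB97M-V/def2-TZVP//B3LYP-D3(BJ)/def2-SVP in the gas phase that comes to -15.5 kcal/mol. The path runs in one stage. The saddle point has a single imaginary frequency of 1554i cm-1, and of the stretching of the two forming and breaking bonds in the imaginary mode, H5-O7 makes up 56%.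

Next look at H5-C5, the bond that breaks. The path opens with H5-C5 at 1.10 Å at the reactant end of the path, and the optimised saddle structure has H5-C5 at 1.37 Å at the transition state. The forecast of 1.32 Å for H5-C5 was 0.05 Å too short, which counts as a hit.

Now take H5-O7, the bond that forms. The path closes with H5-O7 at 0.97 Å at the product end of the path, and the saddle structure has H5-O7 at 1.33 Å at the transition state. The forecast of 1.27 Å for H5-O7 was 0.06 Å too short, which counts as a hit.

Lengths are one measure, and the electrons give another. Charges are IAO charges and bond orders are Wiberg bond orders in the IAO basis, at B3LYP-D3(BJ)/def2-SVP. On H5 the charge runs from 0.19 e on H5 at the reactant end of the path to 0.25 e on H5 at the transition state. O7 has -0.46 e on O7 at the reactant end of the path and -0.38 e on O7 at the transition state. The two bonds to the moving hydrogen stand at a bond order of 0.47 for H5-C5 and a bond order of 0.39 for H5-O7. Between the heavy atoms, the saddle structure has a bond order of 1.25 for C5-C3 and a bond order of 1.35 for C3-O1.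

How far have the bonds come? H5-C5 has covered 48% of the way to its product bond order, and H5-O7 has covered 44% of the way to its product bond order. On average the two forming and breaking bonds stand at 46% of their change in bond order. H5-C5 and H5-O7 are about equally far along at the transition state. The blind forecast that the transition state would be central holds: the transition state is central.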